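The bonds that have to change are read from `N[O:6]/[CH:5]=[C:9](/N)[CH:4]=O>>N[C:9]#[CH:5].N[O:6][CH:4]=O`: C4-O6 forms, C9-C4 and C5-O6 break, and C9-C5 becomes a triple bond. The steps classed with this one are steps that start from one molecule, taken from a public data set and computed anew; they share one pattern of bonds with it: a carbon-oxygen bond forms, a carbon-carbon bond breaks, a carbon-oxygen bond breaks and a carbon-carbon double bond becomes a triple bond. Membership goes by the changing bonds and by which of them share an atom, not by what else the molecule bears; the largest member has 10 non-hydrogen atoms. The reactant is an enal whose carbon-carbon double bond joins C5 and C9. C5 carries one hydrogen and O6, and O6 in turn carries an amino group, so the substituent on C5 is an aminooxy group. C9 carries an amino group of its own and C4, the formyl carbon, which holds one hydrogen and a doubly bonded oxygen. As drawn, O6 and C4 stand on the same side of the double bond, and the amino group on C9 stands on the side opposite O6. C4 and O6 share no bond in the reactant; the path between them runs through C9 and C5 and spans three bonds. At the saddle point the reacting atoms C4, C9, C5 and O6 form a ring of four atoms. The seven non-hydrogen atoms of the reactant divide into three in one product and four in the other. These products are aminoacetylene, with a hydrogen on C5 and the amino group on C9 at the ends of the new triple bond, and the formyl ester of hydroxylamine, in which C4 now bears O6. Geometries from B3LYP-D3(BJ)/def2-SVP; on them electronic energies in the gas phase, barriers from the minimum at the reactant end of the path. From M06-2X/def2-TZVP to ωB97M-V/def2-TZVP this step's barrier goes from 69.1 kcal/mol to 68.0 kcal/mol: by -1.1 kcal/mol. Over 87 steps of the class, computed alike, that change has a median of -2.3 kcal/mol; its middle eight tenths run from -3.5 kcal/mol to -1.5 kcal/mol: this step lies over the upper end of that span. Take the barrier at M06-2X/def2-TZVP of a next step computed alike and add the median of its class; the barrier at ωB97M-V/def2-TZVP should lie within 1.2 kcal/mol of that: it held in eight of ten or more of these steps. This step's own two misses: 1.1 kcal/mol with nothing added, 1.2 kcal/mol with the median added (66.8 kcal/mol against 68.0 kcal/mol); the second is within the allowance; on this step the median added makes the miss larger, not smaller; that allowance is the span's longer side from the median: a step can lie beyond the end nearer the median and within the allowance. This step is itself among the 87 steps counted.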